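`C=C[N:9]=[N+:1]=[N-:5].CCC(=O)/[CH:2]=[CH:3]/C`

Note to self: the bonds to make are N9-C2 and N5-C3, in `C=C[N:9]=[N+:1]=[N-:5].CCC(=O)/[CH:2]=[CH:3]/C>>C=C[N:9]1[N:1]=[N:5][C@H:3](C)[C@H:2]1C(=O)CC`. As drawn, from left to right, this step is a 1,3-dipolar cycloaddition of an azide to an alkene.

Left side, the azide: `C=C[N:9]=[N+:1]=[N-:5]` is vinyl azide, a chain of three nitrogens, N9, N1 and N5, with the vinyl group on N9. As drawn, the central N1 has a formal positive charge and the terminal N5 a formal negative charge. Left side, the alkene: `C/[CH:3]=[CH:2]/C(=O)CC` is an open-chain ethyl ketone with its carbonyl carbon attached to C2. C3 bears a methyl group, and the drawing puts that methyl group and the carbonyl group trans across the double bond C2-C3. Each of C2 and C3 carries one hydrogen.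

Right side: one molecule, `C=C[N:9]1[N:1]=[N:5][C@H:3](C)[C@H:2]1C(=O)CC`, a triazoline. Its five-membered ring runs N9, N1, N5, C3, C2 and closes back on N9. No bond is marked as breaking outright. N9-N1 drops to a single bond, and C2-C3 drops to a single bond. The formal charges are gone from the drawing. C2 and C3 are stereocentres in the product, and the drawing fixes the configuration at both.

Each reaction energy is taken between the separate, relaxed molecules of the two sides; both levels are run on one set of geometries, from B3LYP-D3(BJ)/def2-SVP; all energies are electronic energies in the gas phase. At B3LYP/def2-SVP this step's reaction energy is -19.8 kcal/mol; at B3LYP-D3(BJ)/def2-SVP it is -28.4 kcal/mol; that is a shift of -8.6 kcal/mol. Over 636 counted steps of this class, the median shift is -7.5 kcal/mol and eight of ten fall between -9.2 kcal/mol and -6.0 kcal/mol; this step, one of those counted, lies inside that span. As to a further step of the class, the class's rule gives its reaction energy at B3LYP-D3(BJ)/def2-SVP as the one at B3LYP/def2-SVP less 7.5 kcal/mol; the margin is 1.7 kcal/mol, that span's farthest reach from its median; that margin is on the change of level alone. On this step: -19.8 kcal/mol less 7.5 kcal/mol gives -27.3 kcal/mol; the value computed at B3LYP-D3(BJ)/def2-SVP is -28.4 kcal/mol; the difference, 1.1 kcal/mol, is inside the margin.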